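What has to change in this step, and what barrier does it carry: `C=C/[CH:2]=[CH:5]\[CH:3]=[CH:4]/[CH2:1]c1cccc([N+](=O)[O-])c1>>C=C[CH2:2]/[CH:5]=[CH:3]\[CH:4]=[CH:1]\c1cccc([N+](=O)[O-])c1`?

The bond to be made is H1-C2, and the bond to be broken is H1-C1. The step drawn here, read from left to right, is a [1,5]-sigmatropic hydrogen shift.

Let us read the reactant from its vinyl end. It is an open carbon chain with three double bonds in a row, each joined to the next by a single bond: the terminal vinyl group, then C2-C5, then C3-C4. Both C2-C5 and C3-C4 are drawn cis. C2 carries the vinyl group and one hydrogen, and C5, C3 and C4 each carry one hydrogen and nothing else. The chain ends at C1, a methylene carbon. C1 carries H1, a second hydrogen and a benzene ring, and that ring has a nitro group meta to C1.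

The hydrogen H1 leaves C1 and arrives at C2, and the path between those two carbons runs through C4, C3 and C5. Along that path, every bond changes. C1-C4 rises to a double bond, and C3-C5 rises to a double bond. C4-C3 drops to a single bond, and C5-C2 drops to a single bond. The vinyl group stays on C2, and the benzene ring stays on C1, with its nitro group in place.

In the product, C2 is a methylene carbon bearing the former H1 and the vinyl group. C1 now bears one hydrogen and the benzene ring on its new double bond to C4, drawn trans, and the new double bond C3-C5 is drawn cis.

On geometries from B3LYP-D3(BJ)/def2-SVP throughout: electronic energies in the gas phase, with barriers from the reactant at its lowest located minimum. -0.3 kcal/mol: by so much this step's barrier moves from M06-2X/def2-TZVP, 39.4 kcal/mol, to ωB97M-V/def2-TZVP, 39.1 kcal/mol. The class's own record, 502 steps computed alike: a median move of +0.2 kcal/mol, eight of ten from -0.4 kcal/mol to +1.0 kcal/mol: this step lies inside that span. Between M06-2X/def2-TZVP and ωB97M-V/def2-TZVP the class's median move is small, +0.2 kcal/mol: on a next step of this class computed alike it is the allowance that counts: 0.8 kcal/mol around the barrier at M06-2X/def2-TZVP with the median added, as in eight of ten or more of these steps. On this step itself 39.4 kcal/mol with the median added gives 39.6 kcal/mol, 0.5 kcal/mol from the 39.1 kcal/mol at ωB97M-V/def2-TZVP: within that allowance.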